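In `CN1[CH2:6][CH:4]=[C:1](c2cccnc2)[CH2:5]1>>Cn1[cH:6][cH:4][c:1](-c2cccnc2)[cH:5]1.[H][H]` one bond has to be made, H6-H5, and two have to be broken, H6-C6 and C5-H5. The step drawn here, read from left to right, is a loss of dihydrogen from a five-membered ring (a 1,4-elimination across the ring). The reactant `CN1[CH2:6][CH:4]=[C:1](c2cccnc2)[CH2:5]1` is built on a five-membered ring of four carbons and one nitrogen. The ring nitrogen carries a methyl group and is bonded to C5 and C6, the two saturated ring carbons. Each of these two is a methylene carbon with a pair of hydrogens: H5 is one of the pair on C5, and H6 is one of the pair on C6. Between them lie C4 and C1, joined by the one carbon-carbon double bond of the ring. C4 bears a single hydrogen. C1 bears a pyridine ring, attached through a carbon meta to the pyridine nitrogen. The two hydrogens that leave are therefore attached to the two ring carbons flanking the nitrogen, one on each side of it, and neither comes from C1 or C4. No bond to the ring nitrogen is made or broken, and none within the pyridine ring. H6 and H5 leave as `[H][H]`, which is the one bond made in the step. In the other product `Cn1[cH:6][cH:4][c:1](-c2cccnc2)[cH:5]1`, a pyrrole ring, C5 and C6 each bear one hydrogen. C6-C4 rises to a double bond, C1-C5 rises to a double bond, and C4-C1 drops to a single bond. C4 keeps its hydrogen and C1 its pyridine ring. Geometries from B3LYP-D3(BJ)/def2-SVP; on them electronic energies in the gas phase, barriers from the reactant at its lowest located minimum. 45.8 kcal/mol at B3LYP-D3(BJ)/def2-SVP, 46.5 kcal/mol at B3LYP-D3(BJ)/def2-TZVP: this step's barrier moves by +0.7 kcal/mol between the two. In its class, 149 steps computed alike, the same change comes to +0.9 kcal/mol in the median and to between +0.3 kcal/mol and +1.7 kcal/mol in eight of ten: this step lies inside that span. For a next step of this class computed alike: add the class's median to the barrier at B3LYP-D3(BJ)/def2-SVP and allow for 0.8 kcal/mol: so near the sum came to the barrier at B3LYP-D3(BJ)/def2-TZVP in eight of ten or more of these steps. Held against this step: the sum, 46.7 kcal/mol, lies 0.2 kcal/mol from the barrier at B3LYP-D3(BJ)/def2-TZVP, 46.5 kcal/mol: inside the allowance.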